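`Fc1cccc([N:9]=[N+:2]=[N-:6])c1.C/[CH:5]=[CH:1]\[N+](=O)[O-]`

Three nitrogens in a chain make up one partner: N9 carries a benzene ring with a fluorine on it, N2 in the middle bears a formal plus charge, and N6 at the free end bears a formal minus charge. The other partner is an alkene, with the double bond C5-C1, a methyl group on C5 and a nitro group on C1. The step as drawn is `Fc1cccc([N:9]=[N+:2]=[N-:6])c1.C/[CH:5]=[CH:1]\[N+](=O)[O-]>>C[C@@H:5]1[N:9](c2cccc(F)c2)[N:2]=[N:6][C@@H:1]1[N+](=O)[O-]`.

As drawn, from left to right, this step is a 1,3-dipolar cycloaddition of an azide to an alkene.

Two bonds form, N9-C5 and N6-C1. The nitrogen with the benzene ring goes to the carbon with the methyl group, and the nitrogen at the free end goes to the carbon with the nitro group. C5-C1 drops to a single bond, and so does N9-N2. The product holds a ring of five atoms, and its two carbons still carry the methyl and nitro groups. The ring atoms in order are C5, N9, N2, N6 and C1, and C1 closes back on C5.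

The reaction can now be followed from the reactant end of the path toward the product end, with energies and bonds side by side. Energies are given in electronic energy at B3LYP-D3(BJ)/def2-SVP in the gas phase and a barrier is counted from the complex of the two partners, unless something else is named. By bond order is meant the Wiberg bond order in the IAO basis. The atoms to look at are N9 and C5, and N6 and C1: once 1% of the stretch of the path in which the bonds change lies behind, the electronic energy at B3LYP-D3(BJ)/def2-SVP in the gas phase has come to 10.1 kcal/mol above the complex of the two partners; N9-C5 measures 2.52 Å (bond order 0.06), N6-C1 measures 2.65 Å (0.04).

Where along the making of N9-C5 and N6-C1 does the transition state lie? The transition state is reached at 46% of the stretch of the path in which the bonds change.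

How high is the saddle point that N9, C5, N6 and C1 pass through? The climb over it comes out as a 21.0 kcal/mol barrier at B3LYP-D3(BJ)/def2-SVP in the gas phase, in electronic energy, above the complex of the two partners. Beside it stands a 24.2 kcal/mol barrier at ωB97M-V/def2-TZVP//B3LYP-D3(BJ)/def2-SVP in the gas phase, in electronic energy, above the complex of the two partners.

How far have the forming bonds come at the transition state? Early or late is judged here by the bond orders: on average the two forming bonds have come 37% of their way at the transition state (early under 40%, late over 60%), which makes it early; the place on the way, in per cent of the stretch, is a second measure. The path runs in one stage.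

Which of the two new bonds has come further at the transition state? At the transition state, N9-C5 and N6-C1 are about equally far along.

And over the whole stretch, do N9-C5 and N6-C1 change together or one after the other? Along the path N9-C5 and N6-C1 change together.

Back at N9-C5 and N6-C1, once 50% of the stretch of the path in which the bonds change lies behind, the electronic energy at B3LYP-D3(BJ)/def2-SVP in the gas phase has come to 20.8 kcal/mol above the complex of the two partners; N9-C5 measures 2.06 Å (bond order 0.41), N6-C1 measures 2.08 Å (0.41).

The point at 50% of that stretch is not the path's end: its energy stands 37.0 kcal/mol above the minimum at the product end of the path. The whole step carries a reaction energy of -16.2 kcal/mol at B3LYP-D3(BJ)/def2-SVP in the gas phase, in electronic energy, between the minima at the two ends of the path.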